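Which bonds have to be made and broken in `C1COC([C@@H:3]([C:5]#[CH:6])[O:1][CH:9]=[CH2:2])O1>>C1COC([CH:3]=[C:5]=[CH:6][CH2:2][CH:9]=[O:1])O1`, and what barrier does this step have?

C2-C6 has to be made and O1-C3 has to be broken. As drawn, from left to right, this step is a propargyl Claisen-type [3,3]-sigmatropic rearrangement to an allene.

Let us go through the reactant, `[CH:6]#[C:5][C@@H:3]([O:1][CH:9]=[CH2:2])C1OCCO1`, from its centre outward. C3 carries four different substituents: one hydrogen, O1, C5 and a carbon of a five-membered ring. That ring holds two oxygens and two methylene carbons, and none of its bonds stands among those that change. C5 is joined to C6 by a triple bond, and C6 is a terminal alkyne carbon with one hydrogen. O1 is an ether oxygen, bonded to C3 on one side and to C9 on the other. C9 carries one hydrogen and a double bond to C2, a methylene end, which makes the group on O1 a vinyl group.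

Now read the reacting atoms as one open chain: C2, C9, O1, C3, C5, C6. C2 and C6 are its two ends, and the new bond C2-C6 joins them. O1-C3 lies in the middle of the chain, and it is lost. At the saddle point the reacting atoms form a ring of six atoms. C9-O1 rises to a double bond, and C2-C9 drops to a single bond. On the other side of the chain, C3-C5 rises to a double bond, and the triple bond C5-C6 becomes a double bond.

In the product, `[O:1]=[CH:9][CH2:2][CH:6]=[C:5]=[CH:3]C1OCCO1`, C3, C5 and C6 make up an allene. C3 bears the five-membered ring and one hydrogen, C6 bears one hydrogen and the methylene carbon C2, and C9 is an aldehyde carbon.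

The geometries come from B3LYP-D3(BJ)/def2-SVP; the barriers, electronic energies in the gas phase, count from the reactant at its lowest located minimum. 27.0 kcal/mol at B3LYP/def2-SVP, 24.9 kcal/mol at B3LYP-D3(BJ)/def2-SVP: this step's barrier moves by -2.1 kcal/mol between the two. Of its class 112 steps are computed alike: for them that move has a median of -2.3 kcal/mol, and eight of ten lie between -3.9 kcal/mol and -1.1 kcal/mol: this step lies inside that span. For a next step of this class computed alike: add the class's median to the barrier at B3LYP/def2-SVP and allow for 1.6 kcal/mol: so near the sum came to the barrier at B3LYP-D3(BJ)/def2-SVP in eight of ten or more of these steps. This step's own sum, 24.7 kcal/mol, misses its barrier at B3LYP-D3(BJ)/def2-SVP by 0.2 kcal/mol: within the allowance.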